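`C[C@:1]12[C@@H](C#N)[C@H](C(F)(F)F)[C@H:4]([N:8]=[N:6]1)[N:9]=[N:3]2`

C1 carries a methyl group and C4 a hydrogen. The carbon next to C1 bears a cyano group, and the carbon next to C4 bears a trifluoromethyl group. Two azo bridges link C1 and C4, one through N3 and N9, the other through N6 and N8. Drawn as a whole, the step is `C[C@:1]12[C@@H](C#N)[C@H](C(F)(F)F)[C@H:4]([N:8]=[N:6]1)[N:9]=[N:3]2>>C[C:1]1=[N:6][N:8]=[CH:4][C@@H](C(F)(F)F)[C@@H]1C#N.[N:9]#[N:3]`.

As drawn, from left to right, this step is a retro-Diels-Alder loss of dinitrogen from the bridged adduct of an azine and an alkene or allene.

Which bonds change? Two bonds break, C1-N3 and N9-C4, and the N3-N9 unit leaves as dinitrogen. C1-N6 rises to a double bond, C4-N8 rises to a double bond, and N8-N6 drops to a single bond, so a six-membered ring stays behind.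

What might the structures promise for the energy? The forecaster reasoned that the cage was tense in its angles, with the lone pairs of adjacent nitrogens repelling each other. It reasoned that the departing fragment would gain the strong triple bond of dinitrogen, and that the ring left behind would gain a conjugated unit through C1, N6, N8 and C4. The methyl group on C1 should give slight help to the new double bond there. The forecaster thought that the cyano and trifluoromethyl groups would weaken the bridgehead carbon-nitrogen bonds further. The forecaster concluded that the barrier would stay low. It expected the same gains to make the electronic reaction energy strongly negative.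

How high is the barrier? Here the level is ωB97M-V/def2-TZVP//B3LYP-D3(BJ)/def2-SVP in the gas phase, energies are told in electronic energy and a barrier is measured from the reactant at its lowest located minimum, save where something else is named. The calculation finds a barrier that comes to 11.5 kcal/mol above the reactant at its lowest located minimum, in electronic energy at ωB97M-V/def2-TZVP//B3LYP-D3(BJ)/def2-SVP in the gas phase. The blind forecast of 16.0 kcal/mol for the barrier in electronic energy above the reactant at its lowest located minimum at ωB97M-V/def2-TZVP//B3LYP-D3(BJ)/def2-SVP in the gas phase came out 4.5 kcal/mol too high.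

What happens to that figure under other kinds of energy? Zero-point energy comes in with a barrier that comes to 9.7 kcal/mol above the reactant at its lowest located minimum, in electronic energy with zero-point energy at ωB97M-V/def2-TZVP//B3LYP-D3(BJ)/def2-SVP in the gas phase. Next in line stands a barrier that comes to 9.9 kcal/mol above the reactant at its lowest located minimum, in enthalpy at ωB97M-V/def2-TZVP//B3LYP-D3(BJ)/def2-SVP in the gas phase.

The free energy of activation is the difference in Gibbs free energy between the saddle point and the reactant, the quantity that fixes the rate of the step. Harmonic modes give a barrier that comes to 9.3 kcal/mol above the reactant at its lowest located minimum, in free energy (harmonic, 1 atm) at ωB97M-V/def2-TZVP//B3LYP-D3(BJ)/def2-SVP in the gas phase. The other standard state gives a barrier that comes to 9.3 kcal/mol above the reactant at its lowest located minimum, in free energy (harmonic, 1 M) at ωB97M-V/def2-TZVP//B3LYP-D3(BJ)/def2-SVP in the gas phase. The low modes enter with a barrier that comes to 9.4 kcal/mol above the reactant at its lowest located minimum, in free energy (low modes after Grimme, 1 atm) at ωB97M-V/def2-TZVP//B3LYP-D3(BJ)/def2-SVP in the gas phase. The form of the free energy to carry forward is a barrier that comes to 9.4 kcal/mol above the reactant at its lowest located minimum, in free energy (low modes after Grimme, 1 M) at ωB97M-V/def2-TZVP//B3LYP-D3(BJ)/def2-SVP in the gas phase.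

What do other levels make of the same geometries? Keeping the structures of the saddle point and of the minima on both sides as B3LYP-D3(BJ)/def2-SVP gave them, the barrier in electronic energy above the reactant at its lowest located minimum in the gas phase is 8.7 kcal/mol at B3LYP-D3(BJ)/def2-SVP, 11.3 kcal/mol at M06-2X/6-31G(d), 12.0 kcal/mol at PBE0-D3(BJ)/def2-SVP, 11.7 kcal/mol at ωB97X-D/def2-TZVP and 11.5 kcal/mol at ωB97M-V/def2-TZVP. Pair by pair, set against B3LYP-D3(BJ)/def2-SVP, M06-2X/6-31G(d)//B3LYP-D3(BJ)/def2-SVP raises the barrier, counted from the reactant at its lowest located minimum, by 2.6 kcal/mol; both barriers are in electronic energy in the gas phase. Then, set against B3LYP-D3(BJ)/def2-SVP, PBE0-D3(BJ)/def2-SVP//B3LYP-D3(BJ)/def2-SVP raises the barrier, counted from the reactant at its lowest located minimum, by 3.3 kcal/mol; both barriers are in electronic energy in the gas phase. In the remaining pairing, set against B3LYP-D3(BJ)/def2-SVP, ωB97X-D/def2-TZVP//B3LYP-D3(BJ)/def2-SVP raises the barrier, counted from the reactant at its lowest located minimum, by 3.0 kcal/mol; both barriers are in electronic energy in the gas phase.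

Where does the step lead? The path ends with a -39.3 kcal/mol reaction energy between the minima at the two ends of the path, in electronic energy at ωB97M-V/def2-TZVP//B3LYP-D3(BJ)/def2-SVP in the gas phase. A second figure is a -37.6 kcal/mol reaction energy between the minima at the two ends of the path, in electronic energy at B3LYP-D3(BJ)/def2-SVP in the gas phase. A third is a -37.3 kcal/mol reaction energy between the separate, relaxed molecules of the two sides, in electronic energy at ωB97M-V/def2-TZVP//B3LYP-D3(BJ)/def2-SVP in the gas phase. The blind forecast of -50.0 kcal/mol for the reaction energy in electronic energy between the separate, relaxed molecules of the two sides at ωB97M-V/def2-TZVP//B3LYP-D3(BJ)/def2-SVP in the gas phase came out 12.7 kcal/mol too low.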